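What sits on the reacting atoms can be read from the reaction as drawn: `COC(=O)[C:1]1=[C:4](c2ccccc2Cl)[C@H:7]2O[C@@H:2]1[CH:9]=[CH:3]2>>COC(=O)[c:1]1[c:4](-c2ccccc2Cl)[cH:7]o[cH:2]1.[CH:3]#[CH:9]`. The step drawn here, read from left to right, is a retro-Diels-Alder loss of an alkyne from a 7-oxanorbornadiene to a furan.

Which groups does the reactant carry? C1 bears a methyl ester group through its carbonyl carbon. C4 bears a phenyl ring with a chlorine on the ring carbon next to the point of attachment. C2, C3, C7 and C9 each bear one hydrogen.

How is the skeleton linked? It is a six-membered carbon ring spanned by one oxygen bridge. The ring runs through C1, C4, C7, C3, C9 and C2, with double bonds C4-C1 and C9-C3. The oxygen joins the bridgeheads C2 and C7. Two five-membered rings share this bridge: one contains C1 and C4, the other C3 and C9.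

Which bonds break? Two single bonds break, C7-C3 and C2-C9, each running from a bridgehead to the unsubstituted double bond. Both carbon-oxygen bonds of the bridge stay in place, and no pair of atoms that is unbonded in the reactant becomes bonded.

What happens to the bonds that remain? C9-C3 rises to a triple bond. C7-C4 rises to a double bond, and so does C1-C2. C4-C1 drops to a single bond.

What comes away, and what stays? The alkyne `C#C` comes away. The furan `COC(=O)[c:1]1[cH:2]o[cH:7][c:4]1-c1ccccc1Cl` stays, its new ring bonds running around the oxygen, with the ester group still on C1 and the chlorophenyl group still on C4.

Counted from the reactant at its lowest located minimum: electronic energies, gas phase, geometries from B3LYP-D3(BJ)/def2-SVP throughout. -1.5 kcal/mol: by so much this step's barrier moves from B3LYP/def2-SVP, 39.0 kcal/mol, to B3LYP-D3(BJ)/def2-SVP, 37.5 kcal/mol. That move has a median of -0.1 kcal/mol in its class (153 steps computed alike) and runs from -0.5 kcal/mol to +0.7 kcal/mol in eight of ten: this step lies under the lower end of that span. A small median move, -0.1 kcal/mol: on a next step of this class computed alike allow for 0.8 kcal/mol around the barrier at B3LYP/def2-SVP with the median added: so near the sum came to the barrier at B3LYP-D3(BJ)/def2-SVP in eight of ten or more of these steps. For this step the sum did not come within the allowance: 38.9 kcal/mol, 1.4 kcal/mol from its barrier at B3LYP-D3(BJ)/def2-SVP.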